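I start with what is drawn: `C[S:2][O:6][C@H:8](C1CC1)[C:5]#[CH:4]>>C[S@:2]([CH:4]=[C:5]=[CH:8]C1CC1)=[O:6]`. C8 carries the cyclopropyl group and is bonded to O6 and to the alkyne carbon C5. C4 is the alkyne end and carries a hydrogen. O6 sits on S2, and S2 carries a methyl group.

Now the bonds. C4-S2 forms. C8-O6 breaks. C5-C8 rises to a double bond. O6-S2 rises to a double bond. C4-C5 is drawn triple on the left and double on the right. The five atoms S2, O6, C8, C5 and C4 make the ring of the transition state.

As drawn, from left to right, this step is a [2,3]-sigmatropic rearrangement of a propargylic sulfenate to an allenyl sulfoxide.

What should the barrier be? The forecaster reasoned that the lone pair on sulfur would be a good nucleophile toward C4. The forecaster expected bond breaking and bond forming to be well synchronized. Bending the linear alkyne should cost a little. The forecaster guessed a barrier on that reasoning.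

What about the energy of the step? The forecaster expected the product to lie clearly below the reactant. It reasoned that the reactant has a weak sulfur-oxygen single bond and a weak carbon-oxygen bond. It reasoned that the product has a strong sulfur-oxygen double bond. The change from alkyne to allene should cost only a small amount.

I need a convention before any energy. Energies are given in electronic energy at ωB97M-V/def2-TZVP//B3LYP-D3(BJ)/def2-SVP in the gas phase and a barrier is counted from the reactant at its lowest located minimum, unless something else is named. The calculation gives a barrier of 22.7 kcal/mol at ωB97M-V/def2-TZVP//B3LYP-D3(BJ)/def2-SVP in the gas phase, in electronic energy, above the reactant at its lowest located minimum. The blind forecast of 20.0 kcal/mol for the barrier in electronic energy above the reactant at its lowest located minimum at ωB97M-V/def2-TZVP//B3LYP-D3(BJ)/def2-SVP in the gas phase proved 2.7 kcal/mol too low.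

Where does the count start? The minimum at the reactant end of the path is a second zero. From it I count a barrier of 22.7 kcal/mol at ωB97M-V/def2-TZVP//B3LYP-D3(BJ)/def2-SVP in the gas phase, in electronic energy, above the minimum at the reactant end of the path.

Next I change the level and keep the structures. Keeping the structures of the saddle point and of the minima on both sides as B3LYP-D3(BJ)/def2-SVP gave them, the barrier in electronic energy above the reactant at its lowest located minimum in the gas phase is 20.4 kcal/mol at B3LYP-D3(BJ)/def2-SVP, 19.8 kcal/mol at B3LYP/6-31G(d), 16.4 kcal/mol at PBE0-D3(BJ)/def2-TZVP, 21.9 kcal/mol at ωB97X-D/def2-TZVP and 22.7 kcal/mol at ωB97M-V/def2-TZVP.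

I take the shifts one at a time. One level goes down. Set against B3LYP-D3(BJ)/def2-SVP, PBE0-D3(BJ)/def2-TZVP//B3LYP-D3(BJ)/def2-SVP lowers the barrier, counted from the reactant at its lowest located minimum, by 4.0 kcal/mol; both barriers are in electronic energy in the gas phase. Another goes up. Set against B3LYP-D3(BJ)/def2-SVP, ωB97X-D/def2-TZVP//B3LYP-D3(BJ)/def2-SVP raises the barrier, counted from the reactant at its lowest located minimum, by 1.5 kcal/mol; both barriers are in electronic energy in the gas phase. The third shift closes the set. Set against B3LYP-D3(BJ)/def2-SVP, B3LYP/6-31G(d)//B3LYP-D3(BJ)/def2-SVP moves the barrier, counted from the reactant at its lowest located minimum, by 0.6 kcal/mol: the two values count as about the same; both barriers are in electronic energy in the gas phase.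

The medium comes last, and I begin with one solvent. At B3LYP-D3(BJ)/def2-SVP, in electronic energy, a conductor-like polarizable continuum model of toluene in place of the gas phase moves the barrier, counted from the reactant at its lowest located minimum, by 0.2 kcal/mol: the two values count as about the same, and at B3LYP-D3(BJ)/def2-SVP, in electronic energy, the SMD (solvation model based on density) continuum model of toluene in place of the gas phase moves the barrier, counted from the reactant at its lowest located minimum, by 0.6 kcal/mol: the two values count as about the same. Then I take the other solvent. At B3LYP-D3(BJ)/def2-SVP, in electronic energy, a conductor-like polarizable continuum model of acetonitrile in place of the gas phase moves the barrier, counted from the reactant at its lowest located minimum, by 0.4 kcal/mol: the two values count as about the same, and at B3LYP-D3(BJ)/def2-SVP, in electronic energy, the SMD (solvation model based on density) continuum model of acetonitrile in place of the gas phase moves the barrier, counted from the reactant at its lowest located minimum, by 0.7 kcal/mol: the two values count as about the same.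

Now I turn to where the step leads. The step has a -4.2 kcal/mol reaction energy at ωB97M-V/def2-TZVP//B3LYP-D3(BJ)/def2-SVP in the gas phase, in electronic energy, between the reactant and the product, each at its lowest located minimum. The blind forecast of -18.0 kcal/mol for the reaction energy in electronic energy between the reactant and the product, each at its lowest located minimum at ωB97M-V/def2-TZVP//B3LYP-D3(BJ)/def2-SVP in the gas phase proved 13.8 kcal/mol too low. The path shows a -3.4 kcal/mol reaction energy at ωB97M-V/def2-TZVP//B3LYP-D3(BJ)/def2-SVP in the gas phase, in electronic energy, between the minima at the two ends of the path. The geometry's own level shows a 5.0 kcal/mol reaction energy at B3LYP-D3(BJ)/def2-SVP in the gas phase, in electronic energy, between the minima at the two ends of the path.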